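Which bonds have to be made and broken in `C=[CH:3]OC(=O)O.O=[C:8]=[O:6]>>C=[C:3](OC(=O)O)[C:8](=O)[OH:6]`, and how high is the barrier of that step?

C8-C3 and O6-H3 have to be made, C3-H3 has to be broken, and C8-O6 drops to a single bond. In this step a carbon-carbon bond forms, a hydrogen-oxygen bond forms, a carbon-hydrogen bond breaks and a carbon-oxygen double bond becomes a single bond; the steps of its class, steps that start from two molecules, taken from a public data set and computed anew, all share this pattern of bonds between the same elements. In the steps of one class the same bonds change and the same ones share an atom; the members have at most 10 non-hydrogen atoms.

Take the two molecules in turn. One, `C=[CH:3]OC(=O)O`, carries a carbon-carbon double bond with a methylene end at one side and C3 at the other. C3 bears H3 and an oxygen atom, and that oxygen is bonded to a carbonyl carbon with a hydroxyl group on it. The other molecule, `O=[C:8]=[O:6]`, is carbon dioxide: its central carbon C8 has double bonds to O6 and to one further oxygen. C3 is the alkene carbon that takes up C8, and O6 is the oxygen that takes up H3. At the saddle point C3, H3, O6 and C8 form a ring of four atoms. New in the product, `C=[C:3](OC(=O)O)[C:8](=O)[OH:6]`, is a carboxylic acid group on C3: C8 bears a carbonyl oxygen and O6, O6 bears the former H3, and C3 bears C8 in the place of H3, beside its oxygen substituent.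

B3LYP-D3(BJ)/def2-SVP, gas phase, for energies, geometries and harmonic frequencies alike; in this class two molecules meet at the saddle point, and both barriers count from the separated molecules. Zero-point energy is what a molecule's vibrations keep at absolute zero; a barrier takes in its change from starting point to saddle point. This step's barrier: 75.1 kcal/mol in electronic energy, 72.4 kcal/mol with zero-point energy; the correction is -2.7 kcal/mol. 86 steps of the class are counted: their median correction is -2.0 kcal/mol, and four of five run from -2.9 kcal/mol to -1.0 kcal/mol; this step's correction lies inside that range. A margin of 1.0 kcal/mol around the electronic barrier less 2.0 kcal/mol took in at least four in five of these steps: keep it for a further step. Applied here the rule yields 73.1 kcal/mol, the calculation 72.4 kcal/mol; that leaves 0.7 kcal/mol, which is inside the margin.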